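`COC(=O)[CH:8]=[N+:4]=[N-:5].CO[C:7]#[CH:2]>>COC(=O)[C@H:8]1[N:4]=[N:5][C:7](OC)=[CH:2]1`

`COC(=O)[CH:8]=[N+:4]=[N-:5].C[C:7]#[CH:2]>>COC(=O)[C@H:8]1[N:4]=[N:5][C:7](C)=[CH:2]1`

The pair shown is made of two reactions of a single class: each time, from left to right as drawn, a 1,3-dipolar cycloaddition of a diazo compound to an alkyne.

The methoxy member and the methyl member start from one and the same diazo compound: C8 carries a hydrogen and the ester group and is double-bonded to N4, N4 is double-bonded to N5, with a formal plus on N4 and a formal minus on N5. Its partner on the left-hand side is a terminal alkyne, with C2 bearing a hydrogen and triple-bonded to C7. The right-hand side is one molecule in each member, a five-membered ring of C8, N4, N5, C7 and C2. Two new bonds close that ring: C8-C2 forms and N5-C7 forms. C8-N4 drops to a single bond and C2-C7 drops to a double bond. The formal charges on N4 and N5 are gone, and no link between two atoms is lost outright. The one group changed is the substituent on C7: a methoxy group in the methoxy member, joined through its oxygen, and a methyl group in the methyl member. It sits on an atom whose bonds change, on each side: on the alkyne carbon C7 at the left, on the ring carbon C7, next to N5 and C2, at the right.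

One definition serves both members: right-hand side less left-hand side, taken between the separate, relaxed molecules of the two sides; lower means more negative or less positive, and a lower member is named only where the two differ by more than 1.0 kcal/mol; only the level changes; the reaction energies stay electronic and in the gas phase; the structures of reactants and products were optimised once, at B3LYP-D3(BJ)/def2-SVP, and both levels use them.

For the reaction energy at B3LYP-D3(BJ)/def2-SVP the calculation returns -55.1 kcal/mol for the methoxy member and -45.2 kcal/mol for the methyl member: the methoxy member is lower in reaction energy by 9.9 kcal/mol.

At B3LYP-D3(BJ)/def2-TZVP the methoxy member shows a reaction energy of -49.9 kcal/mol, the methyl member one of -40.0 kcal/mol; the difference comes to 9.9 kcal/mol, and the lower value belongs to the methoxy member.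

The methyl member's reaction energy less the methoxy member's equals the energy of an exchange on paper, in which the methyl member's reaction runs forwards and the methoxy member's backwards.

The shifts from B3LYP-D3(BJ)/def2-SVP to B3LYP-D3(BJ)/def2-TZVP are +5.2 kcal/mol (the methoxy member) and +5.2 kcal/mol (the methyl member): the difference stays at +9.9 kcal/mol, the same to the tenth.

For this class the count runs over 566 pairs, which draw on 491 reactions: signs aside, the median is 5.3 kcal/mol for a reaction energy's shift and 0.6 kcal/mol for a difference's change, and 1.2 kcal/mol bounds the change in eight pairs out of ten; a lower member can be named at B3LYP-D3(BJ)/def2-SVP in 448 pairs: at B3LYP-D3(BJ)/def2-TZVP the same member is lower in 390, the other in 3, and the call is too close in 55; the pairs counted for the class include this pair.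

Given a further pair from this class, estimate the difference at B3LYP-D3(BJ)/def2-TZVP by the one at B3LYP-D3(BJ)/def2-SVP; eight times out of ten the two lie within 1.2 kcal/mol; in 390 of the 448 ranked pairs the lower member stays the same; one reaction energy alone shifts by 5.3 kcal/mol in the median, at least double the 0.6 kcal/mol of a difference; the 1.2 kcal/mol reflects how the differences scatter, not how accurate either level is.

The rule holds exactly here: the difference is the same to the tenth at both settings; and the methoxy member keeps the lower reaction energy from B3LYP-D3(BJ)/def2-SVP to B3LYP-D3(BJ)/def2-TZVP.

How often such an estimate holds was counted on some computed cases of the class; for further cases it may hold less often.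

With the geometries unchanged, a better level, ωB97M-V/def2-TZVP, gives reaction energies of -58.5 kcal/mol for the methoxy member and -47.9 kcal/mol for the methyl member.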